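`C=C[N:9]=[N+:5]=[N-:1].C1C[CH:7]=[C:8](C2OCCO2)C1`

The forecaster's first thought went to C8 in the step `C=C[N:9]=[N+:5]=[N-:1].C1C[CH:7]=[C:8](C2OCCO2)C1>>C=C[N:9]1[N:5]=[N:1][C@:8]2(C3OCCO3)CCC[C@H:7]12`. The step drawn here, read from left to right, is a 1,3-dipolar cycloaddition of an azide to an alkene. Partner A is `C=C[N:9]=[N+:5]=[N-:1]`, which bears N1, N5 and N9, and partner B is `[CH:7]1=[C:8](C2OCCO2)CCC1`, which bears C7 and C8.

What can be read off the drawing? C8 bears the acetal group and two ring carbons, and it has no hydrogen on either side of the arrow. C7 bears one hydrogen and two ring carbons. The acetal group is itself a five-membered ring with two oxygens, and the vinyl group stands on N9. Two bonds form, N9-C7 and N1-C8, and they close a new five-membered ring that shares C7 and C8 with the carbon ring of partner B. C7-C8 drops to a single bond, and N9-N5 drops to a single bond.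

What was looked for from these structures alone? The forecaster mistook N1 for the more nucleophilic end of the azide, which is in fact the substituted nitrogen N9, and it reasoned that C8 would be the more electrophilic carbon. The forecaster thought the acetal group would make the approach of N1 to C8 the harder part of the bond formation. It expected N1-C8 to be the longer of the two new bonds at the transition state, and it expected N9-C7 to be the shorter. The forecaster thought the vinyl group on N9 would help. The forecaster judged this addition to be intrinsically slow all the same, and it reasoned that the barrier should reflect that. The forecaster pictured both new bonds far from their final lengths and both partners only moderately distorted. It concluded that the transition state should sit near the middle of the path.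

What does the saddle point look like? It carries a single imaginary frequency of 337i cm-1, and the path has a single stage. N9-C7 makes up 39% of the stretching of the two forming bonds in the imaginary mode, and N1-C8 makes up 61% of the stretching of the two forming bonds in the imaginary mode.

How long are the new bonds there? The calculation has an N9-C7 distance of 2.21 Å at the transition state, on the way to an N9-C7 distance of 1.47 Å at the product end of the path. The blind forecast of 2.10 Å for N9-C7 at the transition state proved 0.11 Å too short, which counts as a hit. The other new bond stands at an N1-C8 distance of 2.16 Å, and the ring closes at an N1-C8 distance of 1.49 Å at the product end of the path. The blind forecast of 2.30 Å for N1-C8 at the transition state proved 0.14 Å too long, which counts as a hit.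

How far have the bonds come at this point? Bond orders are Wiberg bond orders in the IAO basis and charges are IAO charges, at B3LYP-D3(BJ)/def2-SVP. The new bonds show a bond order of 0.28 for N9-C7 at the transition state and a bond order of 0.32 for N1-C8. The bonds of the starting molecules carry a bond order of 1.50 for C7-C8, a bond order of 1.38 for N9-N5 and a bond order of 2.11 for N5-N1. N9-C7 stands at 30% of its change in bond order, and N1-C8 stands at 33% of its change in bond order. The two forming bonds have made 31% of their change in bond order on average. The blind forecast that the transition state would be central does not hold: this is an early transition state.

How much charge has moved between the two molecules? Partner B has given up 0.09 e of charge at the transition state, and partner A has taken up 0.09 e of charge at the transition state.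

What does it cost to reach this point? Unless the sentence names something else, read every energy as electronic energy at ωB97M-V/def2-TZVP on geometries from B3LYP-D3(BJ)/def2-SVP in the gas phase and every barrier as measured from the separated molecules. On the frontier orbitals, the gap from the HOMO of partner A to the LUMO of partner B at B3LYP-D3(BJ)/def2-SVP, 7.0 eV, is larger than the gap from the HOMO of partner B to the LUMO of partner A at B3LYP-D3(BJ)/def2-SVP, 5.5 eV. The cost has two sides, the bending of each partner and the attraction between them. The electronic distortion energy of partner B at B3LYP-D3(BJ)/def2-SVP in the gas phase, 7.1 kcal/mol, is smaller than that of partner A, 20.7 kcal/mol. Against that stands an electronic interaction energy of -17.0 kcal/mol between the two distorted partners at the transition state at B3LYP-D3(BJ)/def2-SVP in the gas phase. The 20.7 kcal/mol of electronic energy to distort partner A, the 7.1 kcal/mol of electronic energy to distort partner B and the electronic interaction energy of -17.0 kcal/mol between them add up to the barrier of 10.8 kcal/mol in electronic energy above the separated molecules at B3LYP-D3(BJ)/def2-SVP in the gas phase.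

Over the whole step, the calculation has a -39.8 kcal/mol reaction energy in electronic energy between the separate, relaxed molecules of the two sides at ωB97M-V/def2-TZVP//B3LYP-D3(BJ)/def2-SVP in the gas phase. One height is left to settle. The climb comes out as a barrier of 17.8 kcal/mol in electronic energy above the separated molecules at ωB97M-V/def2-TZVP//B3LYP-D3(BJ)/def2-SVP in the gas phase. The blind forecast of 22.0 kcal/mol for the barrier in electronic energy above the separated molecules at ωB97M-V/def2-TZVP//B3LYP-D3(BJ)/def2-SVP in the gas phase proved 4.2 kcal/mol too high.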